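On the left of `N#Cc1cccc(-c2cc[c:8]([N:9]=[N+:1]=[N-:4])[n:3]c2)c1>>N#Cc1cccc(-c2cc[c:8]3[n:9][n:1][n:4][n:3]3c2)c1`, an azide group sits on C8 of a pyridine ring, and the ring nitrogen N3 stands directly beside C8. The step drawn here, read from left to right, is an azide-tetrazole ring closure.

The reactant is a pyridine with two substituents. At C8 stands the azide chain, bound through N9, with N1 in the middle and N4 at its end; N1 carries a formal positive charge and N4 a formal negative one, and the chain is drawn with two double bonds. C8 bears no hydrogen: its neighbours are N9, N3 and a ring carbon with a hydrogen. N3 carries no substituent and has two ring neighbours. N4 is bound to N1 alone. The second substituent is a benzene ring with a cyano group meta to the bond that joins it to the pyridine; that bond starts from the pyridine carbon para to C8.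

The product is a bicycle drawn without formal charges: a five-membered ring fused to a six-membered ring. The five-membered ring holds four nitrogens and one carbon, a tetrazole ring. No bond breaks in the drawing. N3-N4 forms as the new bond, and C8-N9 gains double-bond character. C8 and N3 belong to both rings. N3 has three neighbours in the product: C8, N4 and the ring carbon that it had in the reactant.

Both levels are run on one set of geometries, from B3LYP-D3(BJ)/def2-SVP; the comparison is of electronic energies in the gas phase; by reaction energy is meant the difference between the reactant and the product, each at its lowest located minimum. This step's reaction energy is -1.0 kcal/mol at M06-2X/def2-TZVP and -3.4 kcal/mol at ωB97M-V/def2-TZVP; that is a shift of -2.4 kcal/mol. Within the class, over 401 counted steps, the same change of level shifts the reaction energy by -2.4 kcal/mol in the median, by -2.9 kcal/mol to -2.2 kcal/mol in eight of ten; among those counted, this step lies inside that span. For a further step of this class, the reaction energy at ωB97M-V/def2-TZVP is estimated as the one at M06-2X/def2-TZVP less 2.4 kcal/mol; the margin is 0.5 kcal/mol, that span's farthest reach from its median; the margin is on the shift between the two levels alone, not on how accurate either level is. Worked on this step, -1.0 kcal/mol less 2.4 kcal/mol makes -3.4 kcal/mol: the value at ωB97M-V/def2-TZVP, to the tenth.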